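Start with what the forecaster could see, and what it could not. It could see the drawn structures, the list of bonds that change, and the method to be used. It saw no energy, no length and no bond order from the calculation. You are in the same position for the next few minutes, so look at the reactant with me: `C[N:8]([O:9][CH:4](C)[CH2:6]C)[CH3:2]`.

What has to happen? Read it off the drawing. H2 sits on C2, a methyl carbon on N8. N8 is joined to O9, O9 to C4, and C4 to C6, the methylene carbon of the ethyl group. On the way to the three products, `C[CH:4]=[O:9]`, `C[CH3:6]` and `[CH2:2]=[N:8]C`, the bond C2-H2 breaks, N8-O9 breaks and C4-C6 breaks, while C6-H2 forms. C2-N8 rises to a double bond, and C4-O9 rises to a double bond as well. Count the atoms that take part: H2, C2, N8, O9, C4, C6. At the transition state the reacting atoms form a ring of six atoms.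

How did the forecast run from there? The forecaster reasoned that the nitrogen-oxygen bond is weak and should help the fragmentation along. It thought the carbon-carbon bond, with nothing to activate it, would be the hardest part of the change and would keep the barrier up. The forecaster judged that cyclic fragmentations of this sort have a customary range of barriers, and it expected the weak nitrogen-oxygen bond to put this one toward the bottom of that range. For the hydrogen, the forecaster pictured H2 roughly midway between the carbon that gives it up and the carbon that receives it, with the forming bond expected to be somewhat the longer of the two. On the look of the transition state, the forecaster argued that the release of energy would pull it toward the reactant side, while the cleavage of the heavy-atom bonds should demand progress; it concluded that the transition state would be central.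

Now to the calculation, beginning with the hydrogen. Where is H2 at the saddle point? The optimised structure has C6-H2 at 1.64 Å at the transition state. The forecast of 1.45 Å for C6-H2 was 0.19 Å too short. On the donor side, you start from C2-H2 at 1.10 Å at the reactant end of the path, and the saddle point shows C2-H2 at 1.21 Å at the transition state. For this second distance, the forecast of 1.35 Å for C2-H2 was 0.14 Å too long, which counts as a hit.

And the two heavy-atom bonds of the ring? The same geometry has N8-O9 at 1.97 Å and C4-C6 at 2.25 Å.

How high is the climb? One convention before the number: energies are given in electronic energy at ωB97M-V/def2-TZVP//B3LYP-D3(BJ)/def2-SVP in the gas phase, unless something else is named, and a barrier is counted from the minimum at the reactant end of the path. With that settled, the calculation finds a barrier in electronic energy above the minimum at the reactant end of the path at ωB97M-V/def2-TZVP//B3LYP-D3(BJ)/def2-SVP in the gas phase that comes to 91.0 kcal/mol. Concerning that height, the blind forecast of 46.0 kcal/mol for the barrier in electronic energy above the minimum at the reactant end of the path at ωB97M-V/def2-TZVP//B3LYP-D3(BJ)/def2-SVP in the gas phase was 45.0 kcal/mol too low.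

The remaining question is how far each bond has come at the top. You need a yardstick for that: by bond order is meant the Wiberg bond order in the IAO basis, by charge the IAO charge, at B3LYP-D3(BJ)/def2-SVP. For the hydrogen transfer, C6-H2 has covered 25% of the way to its product bond order at the transition state, and C2-H2 has covered 32% of the way to its product bond order. Along the heavy-atom part of the ring, N8-O9 has covered 58% of the way to its product bond order, and C4-C6 has covered 60% of the way to its product bond order. On average the four forming and breaking bonds stand at 44% of their change in bond order. As to where that places the saddle point on the path, the blind forecast that the transition state would be central holds: the transition state is central.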